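`[H]/N=C\N(C)[C:2](=C)[N+:6]#[C-:3]`

Two bonds carry this reaction: C2-C3 forms and C2-N6 breaks. The starting molecule is `[H]/N=C\N(C)[C:2](=C)[N+:6]#[C-:3]`, and it ends as `[H]/N=C\N(C)[C:2](=C)[C:3]#[N:6]`.

What do the drawn structures say? In the reactant, C2 is a vinylic carbon that bears a terminal methylene group, the methylated nitrogen of the amidine arm, and N6. N6 carries a formal positive charge and is triply bonded to C3, the terminal carbon, which carries a formal negative charge. In the product the same two atoms are still triply bonded to each other, but the unit is turned round: C3 is now attached to C2, N6 is terminal, and the formal charges are gone. The rest of the molecule is drawn the same on both sides. C2, N6 and C3 are the only reacting atoms, so at the transition state they form a ring of three atoms.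

Several things are open. How high is the barrier? Where along the path does the transition state lie? Do the two bonds change in one stage or in two?

A convention is needed for what comes next: the level is B3LYP-D3(BJ)/def2-SVP in the gas phase and the energies are given in electronic energy, unless something else is named; a barrier is counted from the minimum at the reactant end of the path. For the measure of bonding, the bond orders are of Wiberg's kind, in the IAO basis.

Where do the three atoms stand at a point on the reactant side of the path? The things to look at are the distance from C2 to the terminal carbon and the hold that C2 still has on the nitrogen. The calculation gives the following position: 26% into the stretch of the path in which the bonds change, the electronic energy at B3LYP-D3(BJ)/def2-SVP in the gas phase stands at 29.4 kcal/mol above the minimum at the reactant end of the path; C2-C3 is 2.05 Å long (bond order 0.17), C2-N6 is 1.51 Å long (0.82).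

Where does the top of the path come? According to the calculation, the transition state comes at 55% of the stretch of the path in which the bonds change. In addition, judged by how far the bond changes have come, the transition state is central.

How high is that top? The calculation gives a barrier of 38.8 kcal/mol in electronic energy above the minimum at the reactant end of the path at B3LYP-D3(BJ)/def2-SVP in the gas phase. A second energy on the same geometries gives a barrier of 33.2 kcal/mol in electronic energy above the minimum at the reactant end of the path at ωB97M-V/def2-TZVP//B3LYP-D3(BJ)/def2-SVP in the gas phase.

How is the change in the two bonds spread over the path? The calculation finds that along the path the bonds change in one stage. For the new bond, C2-C3 reaches half of its change at 54% of the stretch of the path in which the bonds change. For the old one, C2-N6 reaches half of its change at 52% of that stretch.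

What remains is the product side. There the thing to look at is the contact between C2 and the nitrogen, now the outer atom of the cyano group, and the length of the link from C2 to the cyano carbon. In the calculation, 98% into the stretch of the path in which the bonds change, the electronic energy at B3LYP-D3(BJ)/def2-SVP in the gas phase stands at 16.0 kcal/mol above the minimum at the reactant end of the path; C2-C3 is 1.51 Å long (bond order 0.96), C2-N6 is 2.28 Å long (0.04).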